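Student: In `CC(=O)C(O)C(O)C=O`, how does the formyl group get from one carbon to another, and what does the move cost?

Tutor: Let us begin with the drawing, `C[C:6](C(O)[CH:2]([OH:1])[CH:8]=O)=[O:9]>>C[C:6](C(O)[CH:2]=[O:1])([OH:9])[CH:8]=O`. C6 is a ketone carbon. It carries a methyl group, the double bond to O9, and a carbinol carbon that takes no part in the change. That carbinol carbon links C6 to C2. C2 bears a hydroxyl group, made of O1 and H1, and the formyl carbon C8. In the product `C[C:6]([OH:9])([CH:8]=O)C(O)[CH:2]=[O:1]` the formyl group sits on C6, O9 has become a hydroxyl oxygen, and C2 is an aldehyde carbon. Reading the two drawings against each other gives the list of changes. C6-C8 forms and O9-H1 forms. C8-C2 breaks and O1-H1 breaks. C2-O1 rises to a double bond, and C6-O9 drops to a single bond. The reacting atoms C2, O1, H1, O9, C6 and C8 make up a ring of six atoms at the transition state.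

Before any number, here is what a forecaster expected from the structures alone. The forecaster reasoned that the migrating carbon would have to bridge its old and new partners with no acid or base to carry the proton. It thought that the carbonyl group on the migrating carbon and the hydroxyl group on C2 should ease the shift, and from this balance it guessed its barrier. On timing, the forecaster argued that O9 would accept H1 only once C6 had become tetrahedral, so it expected C8-C2 to change before O9-H1. It pictured a separate phase of proton transfer that should come behind the saddle point, a path in two stages. The forecaster judged the reaction to be close to thermoneutral, so it expected a central transition state.

Now we walk the path, and two conventions come first. For the energies, what follows is electronic energy at B3LYP-D3(BJ)/def2-SVP in the gas phase wherever nothing else is named, with each barrier counted from the minimum at the reactant end of the path. For the bonds, by bond order is meant the Wiberg bond order in the IAO basis.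

Look at the start of the stretch, at the position of H1 between its two oxygen atoms and at the distance of C8 from C6: 1% into the stretch of the path in which the bonds change, the electronic energy at B3LYP-D3(BJ)/def2-SVP in the gas phase stands at 14.8 kcal/mol above the minimum at the reactant end of the path; C6-C8 is 2.51 Å long (bond order 0.02), O9-H1 is 1.73 Å long (0.10), C8-C2 is 1.62 Å long (0.90), O1-H1 is 0.98 Å long (0.77).

Next, ask where the top of the path lies. In the calculation, the transition state lies at 47% of the stretch of the path in which the bonds change. The climb to it comes out as a barrier of 56.2 kcal/mol in electronic energy above the minimum at the reactant end of the path at B3LYP-D3(BJ)/def2-SVP in the gas phase. On the same geometries the second level gives a barrier of 61.3 kcal/mol in electronic energy above the minimum at the reactant end of the path at ωB97M-V/def2-TZVP//B3LYP-D3(BJ)/def2-SVP in the gas phase. On the height, the blind forecast of 38.0 kcal/mol for the barrier in electronic energy above the minimum at the reactant end of the path at B3LYP-D3(BJ)/def2-SVP in the gas phase lies 18.2 kcal/mol under the calculated value. The blind forecast that the transition state would be central holds: judged by how far the bond changes have come, the transition state is central.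

What do the two bonds to H1 do on the way? The computed path shows that along the path O9-H1 and O1-H1 change together. As to the sequence of carbon and proton motion, the blind forecast that C8-C2 would change before O9-H1 along the path stays open: the calculation does not settle it. Concerning the number of phases, the forecast that the path would run in two stages does not hold: the path runs in one stage.

Finally, turn to the product end and look at the same four bonds once more, with C8 now beside C6 and H1 beside O9: 98% into the stretch of the path in which the bonds change, the electronic energy at B3LYP-D3(BJ)/def2-SVP in the gas phase stands at 25.2 kcal/mol above the minimum at the reactant end of the path; C6-C8 is 1.67 Å long (bond order 0.84), O9-H1 is 0.97 Å long (0.79), C8-C2 is 2.42 Å long (0.04), O1-H1 is 1.81 Å long (0.08).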